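`[Au+:2]<-1(<-[P:6](C2CCCCC2)(C2CCCCC2)C2CCCCC2)<-[CH:1]#[C:4]1CN[C:3](Cc1n(c(c(SC)c1)C(=O)c1ccc(Cl)cc1)C)=[O:5]`

The organic partner is an amide whose nitrogen carries a methylene joined to the alkyne, held side-on by Au2 through C1 and C4, with C1 the terminal carbon; on its other side, C3 leads through a second methylene to a pyrrole bearing a methyl on nitrogen, a chlorobenzoyl group and a methylthio group. `[Au+:2]<-1(<-[P:6](C2CCCCC2)(C2CCCCC2)C2CCCCC2)<-[CH:1]#[C:4]1CN[C:3](Cc1n(c(c(SC)c1)C(=O)c1ccc(Cl)cc1)C)=[O:5]>>[Au:2](/[CH:1]=[C:4]1/[O:5][C:3](=[NH+]C1)Cc1cc(c(n1C)C(c1ccc(cc1)Cl)=O)SC)<-[P:6](C1CCCCC1)(C1CCCCC1)C1CCCCC1`. How hard is it for O5 to reach that alkyne? In the end structure, C4, O5, C3, the nitrogen and the first methylene form one ring, and Au2 sits on C1. What happens here is the attack of an amide oxygen on an alkyne bound to gold. As the drawing has it, C4-O5 forms, and Au2-C4 breaks. The neural network potential OrbMol v2 gave the coordinates and energies. In the starting complex Au2 carries tricyclohexylphosphine. Just this step of the cycle was computed. The system is a cation with one charge, computed without a counterion.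

The forecaster had the drawing, the kind of step, the method and a note on the starting form, but no number. The forecaster took the strongly donating phosphine to make the cationic gold a moderate activator, with the metal slipped towards C1, which readied C4 for attack. It judged the amide oxygen a good nucleophile, enriched by its nitrogen, and the short tether well placed for an exo closure across the bound alkyne. It saw little charge cost in the gas phase, as the system was already a cation, and put the main expense in bending the alkyne and sliding the gold onto C1, for a modest barrier. It judged that trading a weak alkyne pi bond for a carbon-oxygen sigma bond and a strong gold-vinyl sigma bond would run clearly downhill, even after ring strain and the lost amide resonance. The forecaster reasoned that an exothermic, low step of that kind pointed to an early-to-middle saddle point, with C4 and O5 still far apart and the gold already sliding.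

OrbMol v2 aims to copy ωB97M-V/def2-TZVPD, and a small network taught at this level on similar steps corrected its electronic energies. Take the cost first. Values are gas-phase electronic energy, measured from the first minimum, if nothing else is said. The closure costs an 11.7 kcal/mol barrier in electronic energy. One starting conformer lies behind the barrier. On the barrier in electronic energy the forecaster said 9.0 kcal/mol, which is 2.7 kcal/mol too low. The end lies 3.4 kcal/mol above the start in electronic energy. For the end minus the start in electronic energy the guess stood at -15.0 kcal/mol, 18.4 kcal/mol too low. The finished ring faces a return barrier of 8.3 kcal/mol in electronic energy. The climb also comes to 12.2 kcal/mol as the free energy of activation at 298 K and one atmosphere (low modes treated after Grimme). Thermal terms were taken from the potential without the correction. In free energy at 298 K, the end minus the start is 5.0 kcal/mol.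

Now turn to the structures along the path. C4-O5 is 1.94 Å at the saddle and 1.48 Å in the second minimum. The guess for C4-O5 at the saddle point, 2.08 Å, proved 0.14 Å too long. In the first minimum Au2-C4 is 2.36 Å, at the saddle point 2.79 Å, in the second minimum 2.96 Å. The guess of 2.72 Å for Au2-C4 at the transition state turned out 0.07 Å too short. Follow the metal next. Au2-C1 moves from 2.26 Å through 2.12 Å in the transition state to 2.07 Å. The angle Au2-C1-C4 is 79° in the first minimum, 108° in the transition state and 121° in the second minimum. At the saddle point the angle P6-Au2-C1 is 172°, in the second minimum 165°. The organic atoms finish the account. C1-C4 is 1.22 Å in the first minimum, 1.26 Å at the saddle point and 1.31 Å in the second minimum. O5-C3 measures 1.25 Å at the saddle point, against 1.21 Å in the first minimum and 1.29 Å in the second minimum.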